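What can be read off the drawings before any number is asked for? The dipole `Br[C:7]#[N+:5][O-:4]` is a chain of three reacting atoms: C7 bears the bromine, N5 sits in the middle with a formal positive charge, and O4 at the end has the formal negative charge. The alkene `CC(C)(C)/[CH:8]=[CH:9]/[N+](=O)[O-]` has a tert-butyl group on C8 and a nitro group on C9, on opposite sides of the double bond.

Which ways can the two meet? On the path called nitro-bearing carbon at oxygen, C7-C8 forms and O4-C9 forms, giving `CC(C)(C)[C@@H:8]1[C:7](Br)=[N:5][O:4][C@H:9]1[N+](=O)[O-]`. On the path called nitro-bearing carbon at carbon, C7-C9 forms and O4-C8 forms, giving `CC(C)(C)[C@H:8]1[O:4][N:5]=[C:7](Br)[C@@H:9]1[N+](=O)[O-]`. Either way a ring of five atoms closes, and the two products differ in which ring neighbour the nitro-bearing carbon has.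

What would one say with the structures alone? The forecaster reasoned that the filled orbital of the dipole would act on the empty orbital of the nitroalkene. It thought that this empty orbital would be concentrated on the carbon next to the tert-butyl group, where a nucleophile would add. The filled orbital of the dipole was expected to weigh toward the terminal oxygen. The forecaster argued that oxygen should therefore pair with the tert-butyl carbon and the brominated carbon with the nitro-bearing carbon. It reasoned that the large tert-butyl group would sit more comfortably beside oxygen than beside the brominated carbon. The forecaster thought that the nitro group would stabilise negative charge building up on its own carbon. The forecaster expected that the nitro-bearing carbon at carbon path would have the lower barrier, by a clear gap.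

Before any barrier can be weighed, its convention has to be known: what follows is electronic energy at ωB97M-V/def2-TZVP on geometries from B3LYP-D3(BJ)/def2-SVP in the gas phase wherever nothing else is named, with each barrier counted from the separated molecules. On the order of the two barriers, the blind forecast that the nitro-bearing carbon at carbon path would have the lower barrier holds: the barrier in electronic energy above the separated molecules at ωB97M-V/def2-TZVP//B3LYP-D3(BJ)/def2-SVP in the gas phase on the nitro-bearing carbon at oxygen path, 11.6 kcal/mol, is higher than that on the nitro-bearing carbon at carbon path, 8.8 kcal/mol. The blind forecast of 2.5 kcal/mol for the gap by which the nitro-bearing carbon at carbon path would lie below the other, both barriers taken in electronic energy above the separated molecules at ωB97M-V/def2-TZVP//B3LYP-D3(BJ)/def2-SVP in the gas phase, came out 0.3 kcal/mol too small, which counts as a hit.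

How do the paths stand against each other from the common zero? In the calculation, the barrier in electronic energy above the separated molecules at ωB97M-V/def2-TZVP//B3LYP-D3(BJ)/def2-SVP in the gas phase of the nitro-bearing carbon at oxygen path lies 2.8 kcal/mol above that of the nitro-bearing carbon at carbon path. The verdict then is that the nitro-bearing carbon at carbon path is favoured over the nitro-bearing carbon at oxygen path, of the paths computed.

Do the products tell the two apart? Computed for both, the reaction energy in electronic energy between the separate, relaxed molecules of the two sides at ωB97M-V/def2-TZVP//B3LYP-D3(BJ)/def2-SVP in the gas phase on the nitro-bearing carbon at carbon path, -55.5 kcal/mol, and that on the nitro-bearing carbon at oxygen path, -55.8 kcal/mol, are about the same.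

Where along the way do the saddle points lie? That needs bond orders and charges, and the charges are IAO charges and the bond orders are of Wiberg's kind, in the IAO basis, at B3LYP-D3(BJ)/def2-SVP. By that measure, the transition state is early in both paths. On the nitro-bearing carbon at oxygen path, C7-C8 stands at 31% of its change in bond order at the transition state of the nitro-bearing carbon at oxygen path, and O4-C9 stands at 20% of its change in bond order. On the other path, C7-C9 stands at 25% of its change in bond order at the transition state of the nitro-bearing carbon at carbon path, and O4-C8 stands at 24% of its change in bond order. For this second pair, C7-C9 and O4-C8 are about equally far along at the transition state of the nitro-bearing carbon at carbon path.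

What do the ends of the dipole carry at the two saddle points? At the brominated carbon, the charge on C7 at the transition state of the nitro-bearing carbon at carbon path, -0.12 e, and that at the transition state of the nitro-bearing carbon at oxygen path, -0.12 e, are about the same. At the oxygen end, the charge on O4 at the transition state of the nitro-bearing carbon at oxygen path, -0.27 e, is more positive than that at the transition state of the nitro-bearing carbon at carbon path, -0.30 e.

Does the order of the barriers stand at the level of the geometries too? There, the barrier in electronic energy above the separated molecules at B3LYP-D3(BJ)/def2-SVP in the gas phase on the nitro-bearing carbon at oxygen path, 6.4 kcal/mol, is higher than that on the nitro-bearing carbon at carbon path, 4.0 kcal/mol.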